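Step to study, as drawn: `CC(C)(C)[N+:2](=[CH2:4])[O-:7].N#CC[CH:1]=[CH2:5]>>CC(C)(C)[N:2]1[CH2:4][CH2:5][C@@H:1](CC#N)[O:7]1`.

At first sight the forecaster reasoned that the cyanomethyl group on C1 would act only weakly on the double bond, with a saturated carbon in between. The step drawn here, read from left to right, is a 1,3-dipolar cycloaddition of a nitrone to an alkene. Partner A is `[CH2:4]=[N+:2]([O-:7])C(C)(C)C`, which bears N2, C4 and O7, and partner B is `[CH2:5]=[CH:1]CC#N`, which bears C1 and C5.

Read the drawing atom by atom. N2 carries the tert-butyl group, a double bond to C4, and O7 with its negative charge. C1 carries the cyanomethyl group and a double bond to the terminal carbon C5. C4-C5 forms and O7-C1 forms, so a ring of five atoms closes: N2, C4, C5, C1, O7. C4-N2 drops to a single bond, and C5-C1 drops to a single bond.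

Back to the forecast. It reasoned that neither partner carried a strongly conjugating group on the reacting atoms. The forecaster argued that the barrier would have to pay for distorting both partners. The forecaster reasoned that C4 was the more exposed end of the dipole and that C5 was an open terminal carbon. It expected O7 to reach the substituted carbon C1 from a longer distance than C4 would need to reach C5. It judged that both forming bonds would stay long, and it concluded that the transition state would be early.

Now to the calculation. The saddle point comes with a single imaginary frequency of 405i cm-1, and along the path the bonds change in one stage. Of the stretching of the two forming bonds in the imaginary mode, C4-C5 makes up 66%, and of the stretching of the two forming bonds in the imaginary mode, O7-C1 makes up 34%.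

Lengths next. Start with the carbon-carbon contact: the optimised structure has a C4-C5 distance of 2.11 Å at the transition state. The forecast of 2.18 Å for C4-C5 is 0.07 Å longer than the calculated value and counts as a hit. The oxygen end comes next, where the saddle point shows an O7-C1 distance of 2.11 Å. The forecast of 2.32 Å for O7-C1 is 0.21 Å longer than the calculated value. For comparison, the finished ring has a C4-C5 distance of 1.54 Å at the product end of the path and an O7-C1 distance of 1.43 Å.

A word on terms for these notes: by bond order is meant the Wiberg bond order in the IAO basis, by charge the IAO charge, at B3LYP-D3(BJ)/def2-SVP. Back at the saddle point, the two new links carry a C4-C5 bond order of 0.44 at the transition state and an O7-C1 bond order of 0.35. Around the ring the calculation also has a C4-N2 bond order of 1.36, a C5-C1 bond order of 1.50 and an N2-O7 bond order of 1.21. How far have the forming bonds come? C4-C5 has covered 45% of the way to its product bond order, and O7-C1 has covered 37% of the way to its product bond order. On average the two forming bonds stand at 41% of their change in bond order, and the calculation attaches a synchronicity of 0.90 at the transition state. That brings up the look of the transition state. The blind forecast that the transition state would be early does not hold: this is a central transition state.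

Charges at the dipole ends, for later use. The path begins with O7 with a charge of -0.53 e at the reactant end of the path and reaches O7 with a charge of -0.45 e at the transition state. For the carbon end, the same two points give C4 with a charge of -0.25 e at the reactant end of the path and C4 with a charge of -0.18 e at the transition state.

On the orbital side, partner A has the HOMO of partner A at -6.0 eV at B3LYP-D3(BJ)/def2-SVP and the LUMO of partner A at -0.6 eV at B3LYP-D3(BJ)/def2-SVP. Partner B has the HOMO of partner B at -7.7 eV at B3LYP-D3(BJ)/def2-SVP and the LUMO of partner B at -0.2 eV at B3LYP-D3(BJ)/def2-SVP. Pairing them across, the gap from the HOMO of partner A to the LUMO of partner B at B3LYP-D3(BJ)/def2-SVP, 5.8 eV, is smaller than the gap from the HOMO of partner B to the LUMO of partner A at B3LYP-D3(BJ)/def2-SVP, 7.2 eV.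

Last, the energies. What follows is electronic energy with zero-point energy at ωB97M-V/def2-TZVP on geometries from B3LYP-D3(BJ)/def2-SVP in the gas phase, with each barrier counted from the complex of the two partners, wherever nothing else is named. Across the whole step the calculation has a -23.6 kcal/mol reaction energy at ωB97M-V/def2-TZVP//B3LYP-D3(BJ)/def2-SVP in the gas phase, in electronic energy with zero-point energy, between the minima at the two ends of the path. To get there the step has to pass a 17.1 kcal/mol barrier at ωB97M-V/def2-TZVP//B3LYP-D3(BJ)/def2-SVP in the gas phase, in electronic energy with zero-point energy, above the complex of the two partners. The blind forecast of 21.0 kcal/mol for the barrier in electronic energy with zero-point energy above the complex of the two partners at ωB97M-V/def2-TZVP//B3LYP-D3(BJ)/def2-SVP in the gas phase lies 3.9 kcal/mol over the calculated value.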